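Given the step `CC(C)(c1ccc(Br)cc1)[C:3]#[CH:9].Cl[B:2](Cl)[Cl:1]>>CC(C)(c1ccc(Br)cc1)/[C:3](=[CH:9]/[B:2](Cl)Cl)[Cl:1]`, which bonds change, and where does the step stand in its class?

C9-B2 and C3-Cl1 have to be made, and B2-Cl1 has to be broken. The step drawn here, read from left to right, is a haloboration of an alkyne, boron and the halogen adding to one side over four centres.

On the left stands the terminal alkyne `[CH:9]#[C:3]C(C)(C)c1ccc(Br)cc1`. C9 is its terminal carbon and carries one hydrogen; C3 is the inner alkyne carbon, joined to a carbon that bears two methyl groups and a phenyl ring. That ring has a bromine atom para to the point of attachment. The second molecule is boron trichloride, `Cl[B:2](Cl)[Cl:1]`, in which B2 carries three chlorine atoms, Cl1 among them. On the right stands one molecule, the alkene `CC(C)(/[C:3]([Cl:1])=[CH:9]/[B:2](Cl)Cl)c1ccc(Br)cc1`. Cl1 passes from B2 to C3. C9-C3, drawn triple in the alkyne, is drawn double here. C3 and C9 each have two neighbours in the alkyne and three in the alkene. C3 bears Cl1 and the carbon with the two methyl groups and the ring; C9 bears its hydrogen and B2. B2 is bonded to C9 and to two chlorine atoms, which gives three bonds at boron on both sides. Across C9-C3, Cl1 and B2 are drawn cis, and the carbon with the methyl groups stands trans to B2. Neither side carries a formal charge.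

All energies are electronic energies in the gas phase; both levels are run on one set of geometries, from B3LYP-D3(BJ)/def2-SVP; by reaction energy is meant the difference between the separate, relaxed molecules of the two sides. At B3LYP-D3(BJ)/def2-SVP this step's reaction energy is -23.7 kcal/mol; at B3LYP-D3(BJ)/def2-TZVP it is -19.9 kcal/mol: a shift of +3.8 kcal/mol. Within the class, over 87 counted steps, the median shift is +3.3 kcal/mol and eight of ten fall between +2.4 kcal/mol and +4.2 kcal/mol; among those counted, this step lies inside that span. On a further step of the class, the class's rule gives that step's reaction energy at B3LYP-D3(BJ)/def2-TZVP as the one at B3LYP-D3(BJ)/def2-SVP plus 3.3 kcal/mol, with a margin of 0.9 kcal/mol (how far that span reaches from its median); the margin is on the shift between the two levels alone, not on how accurate either level is. Applied to this step, the rule turns -23.7 kcal/mol into -20.4 kcal/mol (plus 3.3 kcal/mol), against -19.9 kcal/mol at B3LYP-D3(BJ)/def2-TZVP, 0.5 kcal/mol away, inside the margin; without the median shift the two values lie 3.8 kcal/mol apart.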